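`C(F)(F)(F)c1c2n[cH:2][c:3]([c:10]([N:5]3CCN(C[CH2:7]3)C(C)C)c2ccc1)-[c:1]1[n:4](c(n[n:11]1)S)-[c:9]1[cH:6]cccc1`

The bond C3-C1 is the part that moves in `C(F)(F)(F)c1c2n[cH:2][c:3]([c:10]([N:5]3CCN(C[CH2:7]3)C(C)C)c2ccc1)-[c:1]1[n:4](c(n[n:11]1)S)-[c:9]1[cH:6]cccc1`. It links carbon C3 of the quinoline to carbon C1 of the five-membered triazole ring. The motion is a turn about the bond between two aromatic rings, through the plane. Around C3-C1, C10 bears a nitrogen substituent, C2 bears a hydrogen, N4 bears an aryl ring and N11 is bare. The nitrogen substituent is a piperazine ring entered through N5, and the aryl ring is a phenyl ring entered through C9. Farther out, the quinoline holds a trifluoromethyl group on its benzene ring, the triazole holds a thiol group, and the piperazine holds an isopropyl group on its outer nitrogen. The source of both energies and geometries is a neural network potential, OrbMol v2.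

The forecaster reasoned that the amine at C10 and the phenyl ring at N4 could not share a plane, and took the start to be strongly twisted, with the phenyl ring well out of the triazole plane and stacked roughly face to face with the quinoline edge. The forecaster judged the conjugation lost in twisting to be modest against this crowding. The path, in the forecaster's view, ran through the better of the two flat forms, where the large amine met the unsubstituted N11 and the small H2 met the phenyl-bearing N4. The forecaster still counted costs in that form: N5 and its ring methylene groups pressed against N11 with some lone pair repulsion, perhaps offset by a weak contact from a methylene hydrogen, while H2 pressed against the ipso carbon of the phenyl ring. For relief, the forecaster looked to the piperazine turning further from the quinoline plane, the phenyl ring turning fully perpendicular, the already wide outer angles at the five-membered ring, and a slight bending and buckling of the rings. Adding the little repaid by conjugation regained in the flat form, the forecaster committed to a moderate barrier.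

On the calculated path, going through the plane brings C10 past N11 and C2 past N4. A second flat form, C10 beside N4, was left out. In the form it leaves the twist about C3-C1 is about 55°, at the transition state 1°, in the form it reaches about 55°. At the saddle point the torsion angle C10-C3-C1-N4 comes to -178°. For the twist at the start the guess came to 65°, about 10° too wide. N5-C10 turns as well on the way, and N4-C9 turns as well on the way. In the contacts that follow, H7 sits on a ring methylene group of the piperazine bonded to N5, H2 sits on C2, and C9 is the phenyl carbon bonded to N4. Where C10 passes N11, the nearest approach is H7···N11 at 2.35 Å. At the saddle point, where C2 meets N4, H2···C9 is down to 2.26 Å. C3-C1 measures 1.48 Å in the transition state, against 1.47 Å in the form it leaves and 1.47 Å in the form it reaches. Energies are gas-phase electronic energy, counted from the starting form, save where noted. The turn requires a climb of 8.6 kcal/mol in electronic energy to the saddle point. The path started from one starting conformer. The same saddle point gives 8.6 kcal/mol as the free energy of activation at 298 K (low modes after Grimme). The guess for the barrier in electronic energy, 8.5 kcal/mol, was 0.1 kcal/mol too low. The end minus the start comes to 0.0 kcal/mol in electronic energy, and the two count as level. In free energy at 298 K the end lies at 0.0 kcal/mol against the start. The potential was fitted to ωB97M-V in def2-TZVPD.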